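`C/[C:2](O)=[C:3](/N)[CH2:4][NH:1]C`

Look at what sits on the reacting atoms: C2 carries a methyl group and a hydroxyl group, C3 carries an amino group, and C4 is a methylene carbon bearing N1, which carries one hydrogen and a methyl group: `C/[C:2](O)=[C:3](/N)[CH2:4][NH:1]C>>C[C:2](O)([C:3](N)=[CH2:4])[NH:1]C`. The class of this step gathers steps that start from one molecule, drawn from two public data sets and recomputed at one level, in each of which, as here, a carbon-nitrogen bond forms, a carbon-nitrogen bond breaks, a carbon-carbon single bond becomes a double bond and a carbon-carbon double bond becomes a single bond. In the steps of one class the same bonds change and the same ones share an atom; the members have at most 9 non-hydrogen atoms. What is the reactant, then? It is a single open-chain molecule whose one carbon-carbon double bond joins C2 and C3, with the hydroxyl group and the amino group on the two ends of that double bond. N1 stands one carbon away from the double bond, on C4. Which carbon holds N1? In the reactant you find it on C4, and in the product on C2: C4-N1 breaks and N1-C2 forms. And what becomes of the double bond? C2-C3 drops to a single bond, and C4-C3 rises to a double bond. Which atoms make up the saddle point's ring? N1, C2, C3 and C4 form a ring of four atoms there. In the product, C2 is a saturated carbon bonded to N1, and the new double bond joins C3, with its amino group, to a methylene end at C4. The two barriers told here count from the minimum at the reactant end of the path; in this class one molecule passes through the saddle point; all at B3LYP-D3(BJ)/def2-SVP in the gas phase, the geometries and harmonic frequencies too. The zero-point energy is the vibrational energy left at absolute zero; the saddle point's share less the starting point's is added to the electronic barrier. In electronic energy the barrier is 68.4 kcal/mol, with zero-point energy 66.5 kcal/mol: this step's correction comes to -1.9 kcal/mol. 165 of this class's steps give a median correction of -1.8 kcal/mol; their middle four fifths span -2.9 kcal/mol to -1.1 kcal/mol; the step told here lies inside that range. On a further step of the class take 1.8 kcal/mol off the electronic barrier and keep a margin of 1.1 kcal/mol: that held in at least four of five counted steps. The rule's answer for this step is 66.6 kcal/mol, the calculated barrier 66.5 kcal/mol; they part by 0.1 kcal/mol: inside the margin.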